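What does a reader see first in `C=[C:7](N)/[C:1]([OH:3])=[CH:9]/C(=O)O` and `[H]/[O+:3]=[C-:1]\[CH:9](C(=O)O)[C:7](=C)N`? The forecaster thought at once of a carbon group shifting from one carbon of a double bond to its neighbour. That much can be read from the drawings. C7 carries an amino group and a methylene end. In the reactant it is attached to C1, and C1 bears the hydroxyl oxygen O3. C9 carries the carboxylic acid group. In the product C7 is attached to C9, and C1 is left with two neighbours, O3 and C9. C7-C9 forms and C1-C7 breaks, and C1-C9 drops to a single bond.

How would the group travel? The forecaster pictured a bridged arrangement, with C7 expected to sit over the line between C1 and C9. It reasoned that the amino group would help C7 while it bridges. It reasoned that the hydroxyl group would support the divalent carbon as it appears. The acid group was thought to pull the new bond toward C9. The forecaster judged the product to be much the poorer in energy, because it thought that the double bond and the conjugation would be given up. The forecaster concluded from this that the transition state should be late. Both changing bonds were expected to be stretched in the bridge, and the new bond was expected to be the shorter of the two. The forecaster argued that the barrier should hold the cost of the reaction and the cost of the bridge on top of it.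

What has to be known before any of this can be weighed? The geometry of the saddle point comes to mind as the starting question. That it is a proper saddle point is shown by a single imaginary frequency of 472i cm-1. Three of the labelled atoms, C1, C7 and C9, form the ring there, while O3 stands outside it. How close has C7 come to C9? The optimised structure has a C7-C9 distance of 1.68 Å at the transition state, and the same contact ends as a C7-C9 distance of 1.52 Å at the product end of the path. On this new bond, the blind forecast of 1.88 Å for C7-C9 at the transition state is 0.20 Å longer than the calculated value. And how much has the old bond let go? The path sets out with a C1-C7 distance of 1.48 Å at the reactant end of the path, and the saddle point shows a C1-C7 distance of 1.71 Å at the transition state. For the departing bond, the forecast of 1.98 Å for C1-C7 is 0.27 Å longer than the calculated value.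

Lengths alone do not say how much of a bond is there, and a second measure is needed. A word on terms: by bond order is meant the Wiberg bond order in the IAO basis, by charge the IAO charge, at B3LYP-D3(BJ)/def2-SVP. At the saddle point the calculation finds a C7-C9 bond order of 0.66 at the transition state and a C1-C7 bond order of 0.57. What do the two bonds beside them show? They show a C1-O3 bond order of 1.25 and a C1-C9 bond order of 1.17. Set against the whole change of each bond, C7-C9 has made 67% of its change in bond order, and C1-C7 has made 45% of its change in bond order. On average the two forming and breaking bonds stand at 56% of their change in bond order. The blind forecast that the transition state would be late does not hold: the transition state is central.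

Which of the two bonds moves in the imaginary mode? Here C1-C7 makes up 69% of the stretching of the two forming and breaking bonds in the imaginary mode. Does the path pause anywhere? In the calculation the path runs in one stage.

Does charge move onto the carbon that is left behind? C1 carries 0.28 e on C1 at the reactant end of the path and 0.01 e on C1 at the transition state.

The remaining question is what all this costs. The convention has to be fixed for that: the level is ωB97M-V/def2-TZVP//B3LYP-D3(BJ)/def2-SVP in the gas phase and the energies are given in electronic energy, unless something else is named; a barrier is counted from the minimum at the reactant end of the path. How much is the product end above the start? The two minima are separated by a reaction energy in electronic energy between the minima at the two ends of the path at ωB97M-V/def2-TZVP//B3LYP-D3(BJ)/def2-SVP in the gas phase that comes to 54.0 kcal/mol. Does the height of the saddle point depend on the functional? One check is a barrier of 82.9 kcal/mol in electronic energy above the minimum at the reactant end of the path at B3LYP-D3(BJ)/def2-SVP in the gas phase. Another is a barrier of 80.6 kcal/mol in electronic energy above the minimum at the reactant end of the path at M06-2X/def2-TZVP//B3LYP-D3(BJ)/def2-SVP in the gas phase. The value to be judged is a barrier of 80.6 kcal/mol in electronic energy above the minimum at the reactant end of the path at ωB97M-V/def2-TZVP//B3LYP-D3(BJ)/def2-SVP in the gas phase. As to the height, the blind forecast of 56.0 kcal/mol for the barrier in electronic energy above the minimum at the reactant end of the path at ωB97M-V/def2-TZVP//B3LYP-D3(BJ)/def2-SVP in the gas phase lies 24.6 kcal/mol under the calculated value.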